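Which bonds have to be made and which have to be broken? They are read from the reaction as drawn: `C/[N+:5]([O-:3])=[CH:9]/c1cccc(Cl)c1.C1[CH:1]=[CH:6]1>>C[N:5]1[O:3][C@H:6]2C[C@H:1]2[C@@H:9]1c1cccc(Cl)c1`.

As drawn, from left to right, this step is a 1,3-dipolar cycloaddition of a nitrone to an alkene.

What are the two molecules? One is the nitrone: N5 carries the formal positive charge and bears a methyl group, O3 carries the formal negative charge, and C9, double-bonded to N5, bears one hydrogen and a chlorophenyl ring with its chlorine in the meta position. The other is cyclopropene: C1 and C6 share the double bond, each bears one hydrogen, and a methylene group bonded to both closes the three-membered ring.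

Which bonds change? Two bonds form, C9-C1 and O3-C6. C9-N5 drops to a single bond, and C1-C6 drops to a single bond.

What is new in the product? A five-membered ring of N5, O3, C6, C1 and C9 now shares C1-C6 with the three-membered ring, and both formal charges are gone.

What shape does the saddle point have? There the reacting atoms form a ring of five atoms, and the arrangement is endo: the methylene group points to the side of N5.

B3LYP-D3(BJ)/def2-SVP for energies, geometries and harmonic frequencies alike, ideal gases at 298.15 K and 1 atm each; in this class two molecules meet at the saddle point, and barriers count from the separated molecules. A free energy of activation holds more than the electronic barrier: the changes in zero-point energy and thermal enthalpy, and the entropy change times minus the temperature.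

This step's barrier: 5.0 kcal/mol in electronic energy, 18.5 kcal/mol in free energy; the correction is +13.5 kcal/mol. At the saddle point the two partners travel and tumble as one body; the free motion that is lost shows in the entropy term, +12.9 kcal/mol by itself.

Among 318 steps of this class the correction runs from +13.6 kcal/mol to +15.5 kcal/mol in four cases of five, with +14.6 kcal/mol as its median; the step told here lies under that range. A margin of 1.0 kcal/mol around the electronic barrier plus 14.6 kcal/mol took in at least four in five of these steps: keep it for a further step. 5.0 kcal/mol plus 14.6 kcal/mol makes 19.6 kcal/mol; computed: 18.5 kcal/mol; the gap, 1.1 kcal/mol, lies outside the margin.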